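Looking at `C[C:1]#[N+:9][S-:3].C[C:4](C)=[CH:8]c1ncco1>>C[C:1]1=[N:9][S:3][C@H:8](c2ncco2)[C:4]1(C)C`, the forecaster pictured a linear three-atom dipole adding across a carbon-carbon double bond to close a five-membered ring. The step drawn here, read from left to right, is a 1,3-dipolar cycloaddition of a nitrile sulfide to an alkene. Partner A is `C[C:1]#[N+:9][S-:3]`, which bears C1, S3 and N9, and partner B is `C[C:4](C)=[CH:8]c1ncco1`, which bears C4 and C8. In partner A, C1 carries a methyl group, N9 stands between C1 and S3, N9 bears the formal positive charge and S3 the formal negative charge. In partner B, C4 carries two methyl groups, and C8 carries a hydrogen and the oxazole ring. As drawn, C1-C4 forms, S3-C8 forms, C1-N9 drops from a triple to a double bond and C4-C8 drops to a single bond. The ring of the product runs through C1, N9, S3, C8 and C4, and both formal charges are gone from it. C4 ends up with four carbon neighbours, and C8 becomes a stereocentre. The oxazole ring stays attached to C8 and changes none of its own bonds.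

The forecaster reasoned that a reactive dipole with a narrow frontier gap should have a low intrinsic barrier. It also expected the two methyl groups on C4 to add to that barrier, along with the lost conjugation between the alkene and the oxazole ring. The forecaster inferred a single figure for the barrier from these effects. The forecaster reasoned that two new sigma bonds would replace two pi bonds. It expected a strongly exothermic step from this exchange, and it concluded that the transition state should be early. Both forming bonds should then be long at that point. Sulfur was thought to be large and soft with long bonds, so S3-C8 should stay quite stretched. The forecaster reasoned that C1-C4 should be shorter there, though the two methyl groups on C4 should keep C1 from coming very close.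

The calculation locates a saddle point with a single imaginary frequency of 378i cm-1. Along the path the bonds change in one stage. How far apart are the reacting atoms at this point? The saddle point has C1-C4 measuring 2.19 Å at the transition state, and the forecast of 2.35 Å for C1-C4 is 0.16 Å longer than the calculated value. At the sulfur end the optimised structure shows S3-C8 measuring 2.79 Å; the forecast of 2.55 Å for S3-C8 is 0.24 Å shorter than the calculated value. The closed ring has C1-C4 measuring 1.54 Å at the product end of the path and S3-C8 measuring 1.88 Å. Which contact carries the motion across the saddle point? C1-C4 makes up 86% of the stretching of the two forming bonds in the imaginary mode, and S3-C8 makes up 14% of the stretching of the two forming bonds in the imaginary mode.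

How far have the bonds come? Charges are IAO charges and bond orders are Wiberg bond orders in the IAO basis, at B3LYP-D3(BJ)/def2-SVP. The two new contacts stand at a bond order of 0.32 for C1-C4 at the transition state and a bond order of 0.23 for S3-C8. The other two changing bonds stand at a bond order of 2.15 for C1-N9 and a bond order of 1.47 for C4-C8. Expressed as progress, C1-C4 has covered 34% of the way to its product bond order, and S3-C8 has covered 25% of the way to its product bond order. The two forming bonds have made 29% of their change in bond order on average. As to where the saddle point lies on the path, the blind forecast that the transition state would be early holds: the saddle point is early.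

What do the frontier orbitals look like? The dipole has the HOMO of partner A at -5.7 eV at B3LYP-D3(BJ)/def2-SVP and the LUMO of partner A at -0.2 eV at B3LYP-D3(BJ)/def2-SVP. The alkene side has the HOMO of partner B at -6.0 eV at B3LYP-D3(BJ)/def2-SVP and the LUMO of partner B at -1.0 eV at B3LYP-D3(BJ)/def2-SVP. The gap from the HOMO of partner A to the LUMO of partner B at B3LYP-D3(BJ)/def2-SVP, 4.7 eV, is smaller than the gap from the HOMO of partner B to the LUMO of partner A at B3LYP-D3(BJ)/def2-SVP, 5.8 eV. Where does the charge go? The sulfur end runs from -0.16 e on S3 at the reactant end of the path to 0.02 e on S3 at the transition state. Its carbon counterpart runs from -0.20 e on C8 at the reactant end of the path to -0.17 e on C8 at the transition state. Between the molecules, partner A has given up 0.03 e of charge at the transition state, and partner B has taken up 0.03 e of charge at the transition state.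

Now the energy. Barriers are counted from the separated molecules; unless something else is named they are given in electronic energy, in the gas phase, at ωB97M-V/def2-TZVP//B3LYP-D3(BJ)/def2-SVP. Across the whole step the calculation arrives at a reaction energy of -44.6 kcal/mol in electronic energy between the separate, relaxed molecules of the two sides at ωB97M-V/def2-TZVP//B3LYP-D3(BJ)/def2-SVP in the gas phase. Deforming the two molecules into their saddle-point shapes has its own price: the electronic distortion energy of partner B at B3LYP-D3(BJ)/def2-SVP in the gas phase, 9.9 kcal/mol, is smaller than that of partner A, 16.3 kcal/mol. The 16.3 kcal/mol of electronic energy to distort partner A, the 9.9 kcal/mol of electronic energy to distort partner B and the electronic interaction energy of -18.4 kcal/mol between them add up to the barrier of 7.8 kcal/mol in electronic energy above the separated molecules at B3LYP-D3(BJ)/def2-SVP in the gas phase. Next come continuum media. Going from the gas phase to a conductor-like polarizable continuum model of toluene at B3LYP-D3(BJ)/def2-SVP, in electronic energy, raises the barrier, counted from the separated molecules, by 2.0 kcal/mol. Going from the gas phase to a conductor-like polarizable continuum model of acetonitrile at B3LYP-D3(BJ)/def2-SVP, in electronic energy, raises the barrier, counted from the separated molecules, by 3.9 kcal/mol. The choice of functional comes at the end of the energy question. On the geometries optimised at B3LYP-D3(BJ)/def2-SVP, the saddle point's and those of the minima on both sides, the barrier in electronic energy above the separated molecules in the gas phase comes to 7.8 kcal/mol at B3LYP-D3(BJ)/def2-SVP, 12.7 kcal/mol at M06-2X/6-311+G(d,p), 13.8 kcal/mol at ωB97X-D/6-311+G(d,p), 15.2 kcal/mol at ωB97X-D/def2-TZVP and 13.3 kcal/mol at ωB97M-V/def2-TZVP. The blind forecast of 12.0 kcal/mol for the barrier in electronic energy above the separated molecules at ωB97M-V/def2-TZVP//B3LYP-D3(BJ)/def2-SVP in the gas phase lies 1.3 kcal/mol under the calculated value and counts as a hit.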